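A: Start from the drawing, `N[C:5](=[O:3])/[C:8](N)=[N:4]\O`. C5 is a carbonyl carbon that carries O3 and an amino group. Its neighbour C8 carries a second amino group and is doubly bonded to N4, and N4 bears a hydroxyl group.

B: And the product?

A: `N[c:5]1[o:3][n:4](O)[c:8]1N`. O3 is now joined to N4, so the chain O3, C5, C8, N4 has become a ring of four atoms. N4-O3 forms. As drawn, C5-O3 drops to a single bond, C8-N4 drops to a single bond, and C5-C8 rises to a double bond. Both amino groups and the hydroxyl group stay where they were.

B: What would one say from the structures alone?

A: A forecaster reasoned that the two amino groups stabilise the open chain and that this help would largely go in the ring. It thought the new nitrogen-oxygen bond would be weak, since N4 already carries one oxygen. The forecaster pictured a product lying well above the reactant. The transition state should then look like the product and come late. The forecaster expected one continuous ascent with no intermediate, since only one bond forms and the other changes should be tied to it. For the height the forecaster guessed a definite value for closing so small a ring.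

B: Then the conventions, and the path.

A: For the energies, barriers are counted from the minimum at the reactant end of the path; unless something else is named they are given in electronic energy, in the gas phase, at B3LYP-D3(BJ)/def2-SVP. For the bonds, by bond order is meant the Wiberg bond order in the IAO basis.

B: Take a place on the way up and look at the distance between O3 and N4.

A: In the calculation, at 24% of the stretch of the path in which the bonds change the electronic energy at B3LYP-D3(BJ)/def2-SVP in the gas phase is 86.1 kcal/mol above the minimum at the reactant end of the path, with N4-O3 at 2.10 Å (bond order 0.29).

B: Where along that stretch is the top?

A: The calculation finds that the transition state comes at 33% of the stretch of the path in which the bonds change.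

B: How does that compare with the progress of the new bond itself?

A: On that count, N4-O3 reaches half of its change at 35% of that stretch.

B: So what of the position of the saddle point?

A: The blind forecast that the transition state would be late does not hold: judged by how far the bond changes have come, the transition state is central.

B: How high is it?

A: The closure has a barrier in electronic energy above the minimum at the reactant end of the path at B3LYP-D3(BJ)/def2-SVP in the gas phase that comes to 87.2 kcal/mol.

B: Is there a second level on the same geometry?

A: Yes, and there the same saddle point has a barrier in electronic energy above the minimum at the reactant end of the path at ωB97M-V/def2-TZVP//B3LYP-D3(BJ)/def2-SVP in the gas phase that comes to 86.7 kcal/mol.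

B: And the height against what was said beforehand?

A: As to the height, the blind forecast of 55.0 kcal/mol for the barrier in electronic energy above the minimum at the reactant end of the path at B3LYP-D3(BJ)/def2-SVP in the gas phase was 32.2 kcal/mol too low.

B: Now go past the top, toward the ring. Look again at O3 and N4, and at the energy.

A: On the product side, at 75% of the stretch of the path in which the bonds change the electronic energy at B3LYP-D3(BJ)/def2-SVP in the gas phase is 84.2 kcal/mol above the minimum at the reactant end of the path, with N4-O3 at 1.75 Å (bond order 0.68).

B: That leaves the shape of the path as a whole.

A: Regarding its course, the blind forecast that the path would run in one stage holds: the path runs in one stage.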